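`C/[N+:4]([O-:9])=[CH:8]/c1cccc(Cl)c1.C[C:1](C)=[S:3]`

The bonds to look at are C8-S3, O9-C1, C8-N4 and S3-C1, and the drawing of the step carries all four: `C/[N+:4]([O-:9])=[CH:8]/c1cccc(Cl)c1.C[C:1](C)=[S:3]>>C[N:4]1[O:9][C:1](C)(C)[S:3][C@H:8]1c1cccc(Cl)c1`. As drawn, from left to right, this step is a 1,3-dipolar cycloaddition of a nitrone to a thiocarbonyl group. C8-S3 is a new bond, joining the carbon of the nitrone to the sulfur of the partner. O9-C1 is a new bond as well, joining the oxygen of the nitrone to the carbon of the thiocarbonyl group. C8-N4 drops to a single bond, and S3-C1 drops to a single bond.

The left side holds two separate molecules. The first is the nitrone, an open chain of O9, N4 and C8. N4 carries a methyl group and a formal positive charge, and O9, bonded to N4 alone, carries a formal negative charge. C8 carries one hydrogen and a phenyl ring, and that ring has a chlorine atom meta to C8. The second molecule is thioacetone, in which C1 carries two methyl groups and a double bond to S3.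

The right side holds one molecule, a ring of five atoms that runs N4, O9, C1, S3, C8 and back to N4. The formal charges of the nitrone are gone from N4 and O9. C1 now stands between O9 and S3 with its two methyl groups. C8 now bears S3, N4, the hydrogen and the chlorophenyl ring, and the drawing gives this centre one defined configuration.

A reaction energy is the difference between the separate, relaxed molecules of the two sides; the energies are electronic, in the gas phase; one set of geometries, optimised at B3LYP-D3(BJ)/def2-SVP, serves both levels. The reaction energy of this step is -11.2 kcal/mol at B3LYP/def2-SVP, -21.9 kcal/mol at B3LYP-D3(BJ)/def2-SVP: the reaction energy shifts by -10.7 kcal/mol. Over 48 counted steps of this class, the shift has a median of -7.9 kcal/mol, eight of ten from -10.7 kcal/mol to -6.5 kcal/mol; this step, one of those counted, lies at the lower end of that span. As to a further step of the class, the estimate of the reaction energy at B3LYP-D3(BJ)/def2-SVP is the value at B3LYP/def2-SVP less 7.9 kcal/mol, give or take 2.8 kcal/mol, as far as that span reaches from the median; the margin tells how well the one level can stand in for the other in this class, not how accurate either is. For this step the rule yields -11.2 kcal/mol less 7.9 kcal/mol, that is -19.1 kcal/mol; the calculation at B3LYP-D3(BJ)/def2-SVP has -21.9 kcal/mol; the difference, 2.8 kcal/mol, is inside the margin; taken over unchanged, the value at B3LYP/def2-SVP would lie 10.7 kcal/mol from the one at B3LYP-D3(BJ)/def2-SVP.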